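`C[C:9](C)([O:6][c:1]1[cH:5][c:11]([cH:8]cc1Oc1cnccn1)Cl)[CH:3]=[CH2:2]`

Which barrier and which transition-state lengths of C9-O6 and C2-C5 belong to the step `C[C:9](C)([O:6][c:1]1[cH:5][c:11]([cH:8]cc1Oc1cnccn1)Cl)[CH:3]=[CH2:2]>>c1nc(cnc1)OC1=C[CH:8]=[C:11]([C@H:5]([CH2:2][CH:3]=[C:9](C)C)[C:1]1=[O:6])Cl`?

In kind, the step is the Claisen rearrangement of an allyl aryl ether.

The forecaster could see the two structures, the bonds that change, the level, the medium and what was asked; it could see no number of the calculation. The structures give this much. In the reactant, O6 links ring carbon C1 to C9, and C9 carries two methyl groups and the vinyl group made of C3 and C2. C5 is a ring carbon bearing hydrogen; it is bonded to C1 and to C11, and C11 bears the chlorine. In the product, C2-C5 is a new bond and C9-O6 is lost. O6-C1 turns into a double bond, C3-C9 becomes double, and C2-C3 becomes a single bond. In the ring, C1-C5 and C5-C11 drop to single bonds, and C11-C8 rises to a double bond.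

The forecaster reasoned that loss of aromatic character in the ring would cost energy. It reasoned that the two methyl groups would make the breaking bond weak. It thought that a partial positive charge on the allyl fragment would be well stabilised. The forecaster argued that the chlorine and the pyrazinyloxy group would help the oxygen leave as a phenoxide-like fragment. The forecaster pictured a dissociative transition state in which an aryloxy fragment was weakly bound to a dimethylallyl fragment. The methyl groups were expected to bring the barrier below that of the unsubstituted allyl ether. The forecaster thought that the neighbouring chlorine might delay bond formation slightly. Bond breaking should therefore run ahead of bond making, with C9-O6 stretched beyond its length in the parent system and C2-C5 long.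

Behind the coordinates and energies stands the neural network potential OrbMol v2. The scale is gas-phase electronic energy, from the minimum at the start of the path.

For the height of the step, the calculation yields a barrier that comes to 32.0 kcal/mol. The blind forecast of 30.5 kcal/mol for the barrier was 1.5 kcal/mol too low. The energy of the step as a whole appears as a reaction energy that comes to 8.0 kcal/mol between the two end minima. The path was traced from one starting conformer.

Now the bonds. GFN2-xTB supplied the Wiberg bond orders. Around the ring, the computation yields C1-C5 with a bond order of 1.19 at the saddle point, C5-C11 with a bond order of 1.26 and C11-C8 with a bond order of 1.53. Outside the ring come O6-C1 with a bond order of 1.47, C3-C9 with a bond order of 1.40 and C2-C3 with a bond order of 1.49.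

For the bond that breaks, the optimised structures have C9-O6 at 1.46 Å in the path's first minimum and C9-O6 at 2.16 Å in the transition structure, with C9-O6 with a bond order of 0.24. The guess of 2.35 Å for C9-O6 was 0.19 Å too long.

The new bond appears as C2-C5 at 1.57 Å at the path's product end. The forming contact comes with C2-C5 with a bond order of 0.33 at the saddle and C2-C5 at 2.18 Å in the transition structure. The guess of 2.45 Å for C2-C5 was 0.27 Å too long. The potential stands in for ωB97M-V with def2-TZVPD. To match DFT on like steps, the energy of the saddle point was lowered by three tenths of a kcal/mol.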